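What sits at the reacting atoms can be read off the drawing of the step: `N#C[C:5]1=[C:1](C#N)[C@H:4]2[CH2:2][CH2:11][C@@H:6]1[CH:3]=[C:8]2c1ccco1>>N#C[c:5]1[c:1](C#N)[cH:4][c:8](-c2ccco2)[cH:3][cH:6]1.[CH2:2]=[CH2:11]`.

The step drawn here, read from left to right, is a retro-Diels-Alder loss of an alkene from a bicyclooctadiene to an arene.

What is the reactant built from? It has two bridgehead carbons, C4 and C6, each carrying one hydrogen and joined by three bridges of two carbons each. The first bridge is C1 and C5, a double bond with a cyano group on each carbon. The second is C8 and C3, also a double bond: C8, bonded to C4, carries a furan ring through the ring carbon next to its oxygen, and C3, bonded to C6, carries one hydrogen. The third bridge is C2 and C11, two methylene carbons joined by a single bond.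

How do the two bridgeheads differ as drawn? C4 has a substituted carbon in both unsaturated bridges, whereas C6 has one, C5.

Which bonds change? C4-C2 breaks and C6-C11 breaks, one bond at each bridgehead. C2-C11 rises to a double bond, and these two carbons leave as ethene. C4-C1, C4-C8, C5-C6 and C6-C3 gain double-bond character. C1-C5 and C3-C8, drawn double in the reactant, end as ring bonds of the arene, a benzene ring of six carbons.

Every barrier here is an electronic energy at B3LYP-D3(BJ)/def2-SVP; a solvent model enters by single points alone, on the geometries optimised in the gas phase; barriers are heights above the reactant at its lowest located minimum. This step has a barrier of 31.0 kcal/mol in the gas phase and one of 30.1 kcal/mol in a conductor-like polarizable continuum model of acetonitrile; that makes a shift of -0.9 kcal/mol. Among the steps counted for the class, 158 in all, this change of medium moves the barrier by -0.7 kcal/mol in the median; -1.2 kcal/mol to -0.1 kcal/mol covers eight of ten steps; this step, itself counted, lies within that span. Where a further step of this class comes in, the estimate of the barrier in the conductor-like model of acetonitrile is the value in the gas phase less 0.7 kcal/mol; the margin on that is 0.6 kcal/mol, the farthest that the span runs from its median; the margin takes up the spread of the shift: how near a continuum model comes to a real solvent is another matter; more than half of the median shift is margin here (0.6 kcal/mol of 0.7 kcal/mol): the direction carries to a further step, the size much less so. With this step's own numbers the rule reads 31.0 kcal/mol less 0.7 kcal/mol, or 30.3 kcal/mol; the barrier computed in the conductor-like model of acetonitrile is 30.1 kcal/mol; the gap, 0.2 kcal/mol, lies inside the margin; had nothing been taken off, 0.9 kcal/mol would lie between the two.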